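Notes for later. Start at the reactant end of the path, with the two partners as drawn: `CC[S:4]C` and `O=[N+]([O-])c1cccc([C:8](=[O:6])[O:1][OH:2])c1`. S4 carries an ethyl group and a methyl group, and neither carbon-sulfur bond is touched in this step. The other partner is a benzene ring with a nitro group on it and one side chain. In that chain C8 stands on the ring, double-bonded to O6 and single-bonded to O1. O1 is bonded to O2, and O2 carries H2. So the chain runs C8, O1, O2, H2, with O6 as a second oxygen on C8.

The whole step as drawn: `CC[S:4]C.O=[N+]([O-])c1cccc([C:8](=[O:6])[O:1][OH:2])c1>>CC[S@@:4](C)=[O:2].O=[N+]([O-])c1cccc([C:8]([OH:6])=[O:1])c1`. As drawn, from left to right, this step is an oxidation of a sulfide or thiophene at sulfur by a peracid.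

Reading the two sides against each other, two bonds form, S4-O2 and H2-O6, and two break, O2-O1 and O2-H2. O2 is in three of those four bonds: it leaves O1 and H2 and ends up on S4. H2 goes from O2 to O6. C8 keeps both its oxygens: C8-O6 drops to a single bond and O1-C8 rises to a double bond. The ring and the nitro group stay as they are on both sides.

Note to self: what follows is electronic energy at B3LYP-D3(BJ)/def2-SVP in the gas phase wherever nothing else is named, with each barrier counted from the complex of the two partners. Also, by bond order is meant the Wiberg bond order in the IAO basis, by charge the IAO charge.

Along the path, the atoms to watch are S4, O2, O1, H2 and O6. 25% into the stretch of the path in which the bonds change, the electronic energy at B3LYP-D3(BJ)/def2-SVP in the gas phase stands at 12.0 kcal/mol above the complex of the two partners; S4-O2 is 2.30 Å long (bond order 0.33), H2-O6 is 1.76 Å long (0.10), O2-H2 is 0.99 Å long (0.75), O2-O1 is 1.71 Å long (0.63).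

Where does the transition state lie? The transition state comes at 31% of the stretch of the path in which the bonds change. Judged by how far the bond changes have come, the transition state is early.

How high is the climb to it? The climb comes out as a barrier of 12.2 kcal/mol in electronic energy above the complex of the two partners at B3LYP-D3(BJ)/def2-SVP in the gas phase. A second level gives a barrier of 18.1 kcal/mol in electronic energy above the complex of the two partners at ωB97M-V/def2-TZVP//B3LYP-D3(BJ)/def2-SVP in the gas phase.

And at the saddle point, how do the bonds around O2 stand? At the transition state, O2-O1 is further along than O2-H2, and at the transition state, O2-H2 is less advanced than S4-O2.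

Do the bonds change together or one after the other? Along the path O2-O1 changes before O2-H2, and along the path S4-O2 changes before H2-O6. For H2, along the path H2-O6 and O2-H2 change together. The path has a single stage.

Now to H2, O2 and O6. 100% into the stretch of the path in which the bonds change, the electronic energy at B3LYP-D3(BJ)/def2-SVP in the gas phase stands at 19.5 kcal/mol below the complex of the two partners; S4-O2 is 1.59 Å long (bond order 1.08), H2-O6 is 1.12 Å long (0.60), O2-H2 is 1.48 Å long (0.25), O2-O1 is 2.36 Å long (0.02). At 100% of that stretch the path is not yet at its end: the energy there lies 25.2 kcal/mol above the minimum at the product end of the path. The calculation gives a reaction energy of -44.7 kcal/mol in electronic energy between the minima at the two ends of the path at B3LYP-D3(BJ)/def2-SVP in the gas phase. Oxidised sulfur needs a larger basis than def2-SVP. For steps of this kind the more reliable ωB97M-V/def2-TZVP puts the reaction energy about 10 kcal/mol lower than B3LYP-D3(BJ)/def2-SVP does, which would make it about -55 kcal/mol for this step.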